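The bonds to be made and broken stand between the labelled atoms of `CS[C:6]1=[CH:1][C@H:7]2[C:3](=O)[O:11][C@:4]1(c1ccccc1)[CH:2]=[CH:5]2>>O=[C:3]=[O:11].CS[c:6]1[c:4](-c2ccccc2)[cH:2][cH:5][cH:7][cH:1]1`. As drawn, from left to right, this step is a retro-Diels-Alder loss of carbon dioxide from the bicyclic adduct of a 2-pyrone and an alkyne. C7-C3 and C4-O11 are the two bonds that must break, and what has to be made lies on bonds already present in the reactant. The reactant `CS[C:6]1=[CH:1][C@@H:7]2[CH:5]=[CH:2][C@@:4]1(c1ccccc1)[O:11][C:3]2=O` has the bridgehead carbons C4 and C7, linked by three bridges of two atoms each: C6 and C1, joined by a double bond; C2 and C5, joined by a double bond; and O11 and C3, the lactone bridge. Any two of these bridges form a six-membered ring. C4 carries the phenyl group, and its other neighbours are O11, C2 and C6. C7 carries one hydrogen, and its other neighbours are C1, C5 and C3. C6 bears the methylthio group, while C1, C2 and C5 each bear one hydrogen. C3 carries a carbonyl oxygen beside O11. The lactone bridge leaves as carbon dioxide, in which O11-C3 rises to a double bond. The six carbons C4, C6, C1, C7, C5 and C2 make up the new benzene ring, in which the phenyl group on C4 and the methylthio group on C6 stand on neighbouring ring atoms. The two barriers are taken from the reactant at its lowest located minimum; one level serves throughout, B3LYP-D3(BJ)/def2-SVP in the gas phase, for geometries and harmonic frequencies too; in this class one molecule passes through the saddle point. No vibration is ever at rest; what all of them keep at absolute zero is the zero-point energy, and its change enters the barrier. This step's barrier is 13.8 kcal/mol in electronic energy and 12.3 kcal/mol with zero-point energy: a correction of -1.5 kcal/mol. Over 356 counted steps of the class: a median correction of -1.7 kcal/mol, -1.9 kcal/mol to -1.5 kcal/mol for four in five; this step's correction lies at the upper end of that range. With 1.7 kcal/mol taken off, the electronic barrier met the barrier with zero-point energy within 0.2 kcal/mol in at least four of five counted steps; the same serves for a further step of the class. On this step the rule predicts 12.1 kcal/mol, the calculation finds 12.3 kcal/mol, 0.2 kcal/mol away, inside the margin.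

How often such an estimate holds was counted on some computed cases of the class; for further cases it may hold less often.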